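The reaction as drawn is `CCO[C@@H](C)[CH:2]=[O+:5][BH-:6](C)C>>CCO[C@@H](C)[CH2:2][O:5][B:6](C)C`. Start at the reacting atoms and read outward. On the left, C2 carries one hydrogen and is bound to a neighbouring carbon, and that neighbour bears an ethoxy group, a methyl group and a hydrogen of its own. C2 is joined by a double bond to O5, which has a formal positive charge. O5 is bound to B6, which has a formal negative charge. Besides O5, B6 bears two methyl groups and H6.

The step drawn here, read from left to right, is a hydride shift from boron to carbon in the Lewis adduct of a borane and a carbonyl compound.

On the right, the former H6 stands on C2, which now has two hydrogens, and B6 is left with O5 and its two methyl groups. Both formal charges are gone. From the drawing, H6-C2 forms, B6-H6 breaks, and C2-O5 drops to a single bond. B6 and C2 are both bound to O5, so H6 passes from one neighbour of O5 to the other. The ethoxy group and the methyl groups stand in none of the bonds drawn as changing.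

The drawing leaves open what the way from left to right costs and how the atoms stand along it. What follows is electronic energy at B3LYP-D3(BJ)/def2-SVP in the gas phase wherever nothing else is named, with each barrier counted from the minimum at the reactant end of the path. By bond order is meant the Wiberg bond order in the IAO basis, by charge the IAO charge.

How high is the barrier that H6 has to pass on its way from B6 to C2? The calculation gives an 11.6 kcal/mol barrier in electronic energy above the minimum at the reactant end of the path at B3LYP-D3(BJ)/def2-SVP in the gas phase. Beside it stands an 11.8 kcal/mol barrier in electronic energy above the minimum at the reactant end of the path at ωB97M-V/def2-TZVP//B3LYP-D3(BJ)/def2-SVP in the gas phase.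

Where on the path does the transition state lie? The transition state comes at 18% of the stretch of the path in which the bonds change. In the calculation, judged by how far the bond changes have come at the transition state, 12% on average (under 40% early, over 60% late), the transition state is early; the per cent of the stretch says where it lies on the way, which is another measure. For this reaction, along the path the bonds change in one stage.

The atoms to look at now are H6 and its two partners, B6 and C2. What lengths and bond orders do H6-C2 and B6-H6 have toward the middle of the stretch? 48% into the stretch of the path in which the bonds change, the electronic energy at B3LYP-D3(BJ)/def2-SVP in the gas phase stands at 3.9 kcal/mol above the minimum at the reactant end of the path; H6-C2 is 1.48 Å long (bond order 0.39), B6-H6 is 1.36 Å long (0.48).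

The same two bonds deserve a second look toward the close of the stretch. What lengths and bond orders do they have there? 99% into that stretch the energy stands at -25.6 kcal/mol; H6-C2 is 1.12 Å long (bond order 0.88), B6-H6 is 1.97 Å long (0.04).

The point at 99% of that stretch is not the path's end: its energy stands 23.0 kcal/mol above the minimum at the product end of the path. The reaction as drawn has a reaction energy in electronic energy between the minima at the two ends of the path at B3LYP-D3(BJ)/def2-SVP in the gas phase that comes to -48.6 kcal/mol.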